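`C=[CH:8][O:9][CH2:5][O:2]N`

The bonds to make and break are these: C8-O2 forms, C8-O9 breaks and C5-O2 breaks, in the step `C=[CH:8][O:9][CH2:5][O:2]N>>[O:9]=[CH2:5].C=[CH:8][O:2]N`. By its class are meant the steps of two public data sets, computed anew, that share its pattern of bonds formed, broken and changed in order between the same elements.

On the left stands one open chain, `C=[CH:8][O:9][CH2:5][O:2]N`, with no ring, no formal charge and no partner or reagent drawn beside it. Read it from the vinyl end. An unlabelled terminal methylene carbon is double-bonded to C8, and C8 carries one hydrogen. Next comes O9, then C5, a methylene carbon with two hydrogens that sits between two oxygens. Then comes O2, and the chain ends at a nitrogen carrying two hydrogens. Nothing in the chain is branched: each heavy atom has at most two heavy neighbours.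

Now the reacting atoms. C8 is an alkene carbon, and its double bond to the terminal carbon stands on both sides of the arrow. O9 has two single bonds, one to C8 and one to C5, and nothing else. O2 has single bonds to C5 and to the nitrogen. The amino group stays on O2 throughout, and every hydrogen stays on its atom. The four reacting atoms are C8, O9, C5 and O2, and they form a ring of four atoms at the saddle point.

Two molecules stand on the right: formaldehyde, `[CH2:5]=[O:9]`, and `C=[CH:8][O:2]N`. What is new is the C8-O2 bond, which puts O2 on the vinyl carbon in place of O9, and C5-O9, which rises to a double bond, leaving C5 with its two hydrogens and O9 with no other neighbour.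

The geometries come from B3LYP-D3(BJ)/def2-SVP; the barriers, electronic energies in the gas phase, count from the minimum at the reactant end of the path. This step's barrier is 72.1 kcal/mol at B3LYP/def2-SVP and 71.4 kcal/mol at B3LYP-D3(BJ)/def2-SVP: it moves by -0.7 kcal/mol. The class's own record, 112 steps computed alike: a median move of -0.7 kcal/mol, eight of ten from -1.5 kcal/mol to -0.1 kcal/mol: this step lies inside that span. In eight of ten or more of these steps the class's median, added to the barrier at B3LYP/def2-SVP, gave the barrier at B3LYP-D3(BJ)/def2-SVP to within 0.8 kcal/mol: on a next step of the class computed alike allow for that much. For this step too the sum came within the allowance: 71.4 kcal/mol, 0.0 kcal/mol from its barrier at B3LYP-D3(BJ)/def2-SVP; taken as it is, the barrier at B3LYP/def2-SVP misses that at B3LYP-D3(BJ)/def2-SVP by 0.7 kcal/mol; this step is itself among the 112 steps counted.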